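`COC[C@@H:1](C)[c:3]1[n:8][o:5][c:7](=O)[o:2]1>>COC[C@@H:1](C)[N:8]=[C:3]=[O:2].O=[C:7]=[O:5]`

`CC[C@@H:1](C)[c:3]1[n:8][o:5][c:7](=O)[o:2]1>>CC[C@@H:1](C)[N:8]=[C:3]=[O:2].O=[C:7]=[O:5]`

As drawn, from left to right, either reaction is a loss of carbon dioxide from a dioxazolone to an isocyanate (the Lossen type).

The single change between the two structures is the group on C1: methoxymethyl in the methoxymethyl member, ethyl in the ethyl member. Each group is joined to C1 through a methylene carbon; the methoxymethyl group has an ether oxygen between that carbon and its terminal methyl, where the ethyl group has a direct carbon-carbon bond. Each reactant holds a five-membered ring of C3, N8, O5, C7 and O2, with a carbonyl oxygen on C7. C3 carries the side chain through C1, and C1 also bears a hydrogen and a methyl group. For both members the drawing breaks three bonds and forms one: C1-C3, N8-O5 and C7-O2 break, and C1-N8 forms. C3-O2 rises to a double bond, and O5-C7 rises to a double bond. The changed group stands directly on C1, an atom that gains one bond and loses another. The products are an isocyanate, in which N8, C3 and O2 make up the isocyanate group on C1, and carbon dioxide, made of C7, O5 and the carbonyl oxygen of the ring.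

The barriers are told at B3LYP-D3(BJ)/def2-SVP, in the gas phase, all of them; two barriers that lie 1.0 kcal/mol or less apart count as too close to call; for either member a barrier is the height above the reactant at its lowest located minimum; one set of geometries, from B3LYP-D3(BJ)/def2-SVP, serves both kinds of energy, and the harmonic frequencies come from there too; the zero-point-corrected energy is the electronic energy plus the zero-point energy of the harmonic vibrations. In electronic energy, the methoxymethyl member has a barrier of 38.2 kcal/mol and the ethyl member one of 36.8 kcal/mol: the two lie 1.4 kcal/mol apart, and the ethyl member has the lower barrier. In the zero-point-corrected energy the barrier is 35.2 kcal/mol for the methoxymethyl member and 33.6 kcal/mol for the ethyl member: the two lie 1.6 kcal/mol apart, and the ethyl member has the lower barrier. The barriers move by -3.0 kcal/mol for the methoxymethyl member and by -3.2 kcal/mol for the ethyl member between electronic energy and the zero-point-corrected energy; the gap, the ethyl member's barrier less the methoxymethyl member's, goes from -1.4 kcal/mol to -1.6 kcal/mol: a move of 0.2 kcal/mol. Over 269 counted pairs, made of 190 reactions of this class, by size, the median move is 3.2 kcal/mol for a barrier and 0.1 kcal/mol for a gap, and eight gaps of ten move by 0.1 kcal/mol or less; among the 63 pairs with a called gap in electronic energy the order is the same in the zero-point-corrected energy for 55, the other way round for none and too close to call for 8; this pair is among those counted. If a further pair of this class is in question, the gap in electronic energy stands for the gap in the zero-point-corrected energy, give or take 0.1 kcal/mol in eight cases of ten; a barrier by itself moves by 3.2 kcal/mol in the median, at least twice as far as a gap (0.1 kcal/mol); what is counted is how the change of the kind of energy carries through a pair, not the error of the harmonic treatment. With 0.2 kcal/mol, the move of this pair's gap lies beyond the 0.1 kcal/mol that eight of ten keep; the order of the two holds, with the ethyl member the lower in electronic energy as in the zero-point-corrected energy.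

How often such an estimate holds was counted on some computed cases of the class; for further cases it may hold less often.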